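As drawn, the step is `c1c(ccc(Cc2cc3c(cc2)n[c:4](o3)[O-:6])c1)F.[CH3:9][Br:2]>>n1[c:4]([O:6][CH3:9])oc2c1ccc(c2)Cc1ccc(cc1)F.[Br-:2]`. In the substrate, O6 carries a formal negative charge and is bonded to C4, which also bears the ring nitrogen and the ring oxygen. That ring has five members and shares an edge with a benzene ring, and the fluorobenzyl group stands on this benzene ring, apart from the reacting atoms. In the bromomethane, C9 carries three hydrogens and Br2. In kind, the step is an SN2 attack on an alkyl halide by an aryloxide. One bond forms, O6-C9, and one breaks, C9-Br2.

Several questions are open from the drawing alone. How long are these two bonds at the saddle point, and what angle do O6, C9 and Br2 make there? How far has each bond changed in that structure? Which partner gives up charge, and what is the barrier?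

The bromomethane has C9-Br2 measuring 1.96 Å at the reactant end. The optimised transition state has O6-C9 at 1.97 Å and C9-Br2 at 2.43 Å in the transition structure, with O6-C9-Br2 at 176° in the transition structure. The product has an O6-C9 length of 1.47 Å at the path's product end.

For the next question, bond orders (Wiberg) and charges stem from GFN2-xTB. The transition state carries an O6-C9 bond order of 0.33 in the transition structure and a C9-Br2 bond order of 0.56. The bond between O6 and C4 is drawn single on both sides of the arrow, and the calculation yields an O6-C4 bond order of 1.41.

What of the electrons? The substrate has given up charge at the transition state, and the bromomethane has taken up charge at the saddle point.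

The height of the barrier remains. For the energy, gas-phase electronic energy is meant, measured from the complex of both partners, except where stated. The neural network potential OrbMol v2 gave the structures and energies. For this step the calculation finds a barrier of 17.5 kcal/mol. One starting conformer stands behind the barrier. The potential approximates ωB97M-V/def2-TZVPD.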